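The forecaster reasoned that the alkene would slide into the amide carbon-nitrogen bond through a four-centre arrangement. Let us put the drawings on the board so that we can follow it. Partner A is `N[NH:4][CH:6]=O`, which bears N4 and C6, and partner B is `[CH2:3]=[CH:8]C`, which bears C3 and C8. The reaction as labelled is `C[CH:8]=[CH2:3].N[NH:4][CH:6]=O>>C[C@H:8]([CH:6]=O)[CH2:3][NH:4]N`. Reading the structures, C8-C6 forms, C3-N4 forms and N4-C6 breaks, and the four reacting atoms close a ring of four atoms at the transition state.

Now we go through the argument. The forecaster thought that the amide delocalisation of the formyl hydrazine would have to be given up while the new bonds were still weak. It reasoned that the methyl group on the inner alkene carbon would make the approach of the carbonyl carbon harder. It reasoned, mistakenly, that the outer hydrazine nitrogen would feed lone-pair density toward the amide nitrogen, so that the linkage to be cut should be strengthened; in fact the amide nitrogen has a lone pair of its own and no vacant p orbital to accept that density. With nothing seen to help, the forecaster expected a very high barrier above the complex. On geometry, the forecaster argued that both new bonds should be partial while the old one is stretched. It expected the bond from nitrogen to the unsubstituted alkene end to be the tighter of the two, since it thought of nitrogen as the smaller partner and of that carbon as unencumbered. The carbon-carbon contact at the substituted carbon was expected to be the longer one. From an elongated amide bond and two partial new bonds, the forecaster concluded that the transition state would lie midway along the change.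

We turn to the optimised saddle point and begin with the carbon-carbon contact. There we find C8-C6 at 1.99 Å at the transition state, and at the far side of the path C8-C6 at 1.52 Å at the product end of the path. The blind forecast of 2.18 Å for C8-C6 at the transition state came out 0.19 Å too long. For the bond from nitrogen to the alkene terminus the structure has C3-N4 at 1.94 Å. On this second distance, the forecast of 2.05 Å for C3-N4 came out 0.11 Å too long, which counts as a hit. The amide bond itself starts with N4-C6 at 1.36 Å at the reactant end of the path, and the saddle point shows N4-C6 at 1.55 Å at the transition state.

How far has each bond come? A word on conventions before we answer: the bond orders are of Wiberg's kind, in the IAO basis and the charges are IAO charges, at B3LYP-D3(BJ)/def2-SVP. For the new carbon-carbon bond, C8-C6 has covered 45% of the way to its product bond order at the transition state. For the new carbon-nitrogen bond, C3-N4 has covered 45% of the way to its product bond order, and for the old amide bond, N4-C6 has covered 35% of the way to its product bond order. The alkene bond is left with a bond order of 1.30 for C8-C3. As for the whole set, on average the three forming and breaking bonds stand at 42% of their change in bond order. Where that places the saddle point along the path: the blind forecast that the transition state would be central holds: the transition state is central.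

What does it cost each molecule to reach this shape? We need our energy convention here: barriers are counted from the complex of the two partners; unless something else is named they are given in electronic energy, in the gas phase, at ωB97M-V/def2-TZVP//B3LYP-D3(BJ)/def2-SVP. Splitting the saddle point into its two fragments, the electronic distortion energy of partner A at B3LYP-D3(BJ)/def2-SVP in the gas phase, 29.6 kcal/mol, is larger than that of partner B, 11.6 kcal/mol. Between the fragments the analysis leaves an electronic interaction energy of 9.3 kcal/mol between the two distorted partners at the transition state at B3LYP-D3(BJ)/def2-SVP in the gas phase. From end to end the calculation gives a reaction energy in electronic energy between the minima at the two ends of the path at ωB97M-V/def2-TZVP//B3LYP-D3(BJ)/def2-SVP in the gas phase that comes to 1.0 kcal/mol. Finally the height of the saddle point, for which we obtain a barrier in electronic energy above the complex of the two partners at ωB97M-V/def2-TZVP//B3LYP-D3(BJ)/def2-SVP in the gas phase that comes to 59.0 kcal/mol. The blind forecast of 58.0 kcal/mol for the barrier in electronic energy above the complex of the two partners at ωB97M-V/def2-TZVP//B3LYP-D3(BJ)/def2-SVP in the gas phase came out 1.0 kcal/mol too low, which counts as a hit.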